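The question is how high the barrier of the step `CCC[C:2]#[N+:4][S-:3].[CH2:7]=[O:5]>>CCC[C:2]1=[N:4][S:3][O:5][CH2:7]1` is, and how that number changes with the starting point of the count, the level and the medium. Two bonds have to be made: C2-C7 forms and S3-O5 forms. C7-O5 drops to a single bond. C2-N4 is drawn triple on the left and double on the right. On the left, N4 bears a formal positive charge and S3 a formal negative one; on the right, both charges are gone. The product `CCC[C:2]1=[N:4][S:3][O:5][CH2:7]1` is a ring of five atoms. Reading round it, C2 is bonded to N4, N4 to S3, S3 to O5, O5 to C7 and C7 back to C2. As drawn, from left to right, this step is a 1,3-dipolar cycloaddition of a nitrile sulfide to a carbonyl group. This way round is one of two ways in which these two partners could add; calculation alone does not settle which way such partners take in an experiment.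

How high does the saddle point between these two ends stand? From which starting point is it counted? How far does the number move on the same geometries at other levels, and how far in a continuum solvent?

For what comes now, the level is ωB97M-V/def2-TZVP//B3LYP-D3(BJ)/def2-SVP in the gas phase, the energies are given in electronic energy and a barrier is counted from the separated molecules, unless something else is named. The calculation finds a 15.2 kcal/mol barrier above the separated molecules, in electronic energy at ωB97M-V/def2-TZVP//B3LYP-D3(BJ)/def2-SVP in the gas phase. The two partners also form a complex, and this minimum at the reactant end of the path is a starting point of its own. Counted from it, the saddle point carries a 14.5 kcal/mol barrier above the complex of the two partners, in electronic energy at ωB97M-V/def2-TZVP//B3LYP-D3(BJ)/def2-SVP in the gas phase. Now the geometry's own level, where both starting points can be set side by side. Counted from the complex of the two partners the barrier in electronic energy at B3LYP-D3(BJ)/def2-SVP in the gas phase is 1.4 kcal/mol higher than counted from the separated molecules. Keep basis-set superposition in mind: with a double-zeta basis, partners that sit close use each other's basis functions, so the complex and the saddle point both come out a few kcal/mol too low relative to the separated molecules.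

The level is the next thing to vary, with the geometries kept. On the geometries optimised at B3LYP-D3(BJ)/def2-SVP, the saddle point's and those of the minima on both sides, the barrier in electronic energy above the separated molecules in the gas phase comes to 10.1 kcal/mol at B3LYP-D3(BJ)/def2-SVP, 12.1 kcal/mol at B3LYP-D3(BJ)/def2-TZVP, 16.8 kcal/mol at M06-2X/def2-TZVP, 16.0 kcal/mol at ωB97X-D/6-311+G(d,p) and 15.2 kcal/mol at ωB97M-V/def2-TZVP. Each of these can be held against the geometry's own level. Set against B3LYP-D3(BJ)/def2-SVP, B3LYP-D3(BJ)/def2-TZVP//B3LYP-D3(BJ)/def2-SVP raises the barrier, counted from the separated molecules, by 2.0 kcal/mol; both barriers are in electronic energy in the gas phase. The next shift comes with another functional and basis set: set against B3LYP-D3(BJ)/def2-SVP, M06-2X/def2-TZVP//B3LYP-D3(BJ)/def2-SVP raises the barrier, counted from the separated molecules, by 6.7 kcal/mol; both barriers are in electronic energy in the gas phase. The remaining one reads in the same way: set against B3LYP-D3(BJ)/def2-SVP, ωB97X-D/6-311+G(d,p)//B3LYP-D3(BJ)/def2-SVP raises the barrier, counted from the separated molecules, by 5.9 kcal/mol; both barriers are in electronic energy in the gas phase.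

Two solvents, each in two continuum models, come at the end of the list. The barrier, counted from the separated molecules, rises by 3.0 kcal/mol on the way from the gas phase into a conductor-like polarizable continuum model of acetonitrile, at B3LYP-D3(BJ)/def2-SVP, in electronic energy, and the barrier, counted from the separated molecules, rises by 2.4 kcal/mol on the way from the gas phase into the SMD (solvation model based on density) continuum model of acetonitrile, at B3LYP-D3(BJ)/def2-SVP, in electronic energy. In the second solvent, the barrier, counted from the separated molecules, rises by 1.6 kcal/mol on the way from the gas phase into a conductor-like polarizable continuum model of toluene, at B3LYP-D3(BJ)/def2-SVP, in electronic energy, and the barrier, counted from the separated molecules, rises by 1.4 kcal/mol on the way from the gas phase into the SMD (solvation model based on density) continuum model of toluene, at B3LYP-D3(BJ)/def2-SVP, in electronic energy.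

Where does the step lead? The ring closure has a reaction energy that comes to -30.1 kcal/mol between the minima at the two ends of the path, in electronic energy at ωB97M-V/def2-TZVP//B3LYP-D3(BJ)/def2-SVP in the gas phase. The geometry's own level shows a reaction energy that comes to -18.0 kcal/mol between the minima at the two ends of the path, in electronic energy at B3LYP-D3(BJ)/def2-SVP in the gas phase.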